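Student: In this step, which atoms does each hydrogen leave and which does it join?

Tutor: Which hydrogen sits nearer its new partner at the transition state? Keep that question in mind, because the drawing comes before any answer to it. Here is the reaction as drawn, with the reacting atoms labelled: `C1[NH+:4](CCC1)[C@@:5](C[C@@H]([C@@](C)(O)[C@@H](O)Cc1c(OC)c(c2COC(=O)c2c1O)C)O)(OC)[O-:8].[O:7]=[c:3]1[nH:2]cccc1>>CO[C@@:5]([N:4]1CCCC1)(C[C@H](O)[C@@]([C@@H](O)Cc1c(OC)c(C)c2COC(c2c1O)=O)(C)O)[OH:8].[n:2]1cccc[c:3]1[OH:7]`

As drawn, the step is a proton relay via 2-pyridone that turns a zwitterionic tetrahedral adduct into the neutral form.

Read the left side. The substrate has a carbon, C5, that carries four groups: the oxygen O8 with a negative formal charge, the nitrogen N4 with a positive formal charge, a methoxy group, and a methylene group that joins it to the long chain. N4 is the nitrogen of a pyrrolidine ring and bears H4. The pyridone bears H2 on N2, and C3 carries O7 as a carbonyl oxygen.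

Now read the right side. The former H2 sits on O8, the former H4 sits on O7, and the substrate's two formal charges are gone. Two bonds form, O8-H2 and H4-O7, and two break, N4-H4 and N2-H2. Note how the sites lie: O8 and N4 share the carbon C5, while N2 and O7 share the carbon C3. Each partner gives one hydrogen and takes the other.

That leaves three questions. Where does each hydrogen stand between its two atoms at the transition state? What happens at C5 and C3? How large is the barrier?

Take the scale for the lengths from the two sides of the drawing. The two bonds that break measure N4-H4 at 1.04 Å in the path's first minimum and N2-H2 at 1.05 Å at the reactant end. The two new bonds measure O8-H2 at 0.99 Å in the path's last minimum and H4-O7 at 1.00 Å at the end of the path.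

Now the saddle point. H2 stands between its two atoms with O8-H2 at 1.15 Å at the saddle and N2-H2 at 1.35 Å at the saddle point. H4 stands between its two atoms with an H4-O7 separation of 1.43 Å in the transition structure and N4-H4 at 1.12 Å at the saddle.

What do the bond orders add? Here the bond orders are Wiberg's, from GFN2-xTB. Around H2 the calculation finds O8-H2 with a bond order of 0.52 in the transition structure and N2-H2 with a bond order of 0.35. Around H4 the values are H4-O7 with a bond order of 0.23 and N4-H4 with a bond order of 0.66. At the two carbons, the optimised structure has C5-O8 with a bond order of 1.13, C5-N4 with a bond order of 0.81 and O7-C3 with a bond order of 1.36.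

Now for the energy. Barriers start from the path's first minimum, as gas-phase electronic energy, except where stated; in that minimum the molecules lie together as one complex. Both geometries and energies rest on OrbMol v2, a neural network potential. This step has a barrier that comes to 4.1 kcal/mol. And where does it end? The computation finds a reaction energy of -2.5 kcal/mol between the minima at either end, where the products lie together as one complex. The path was followed from a single starting conformer. The potential mimics ωB97M-V/def2-TZVPD. A correction fitted to DFT on related steps lowered the energy of the saddle point by three tenths of a kcal/mol.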